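Question: in the step `C[S@@:1]([CH2:3][C:5](F)=[CH2:7])=[O:6]>>C[S:1][O:6][CH2:7][C:5](F)=[CH2:3]`, which bonds change between which atoms, and how high is its barrier?

The sulfur S1 of the reactant `C[S@@:1]([CH2:3][C:5](F)=[CH2:7])=[O:6]` carries three groups: a methyl group, the oxygen O6 through a drawn double bond, and the methylene carbon C3. It also has a defined configuration as drawn. C3 links S1 to the allyl unit: it is joined to C5, which bears the fluorine and is double-bonded to the terminal methylene carbon C7. The fluorine therefore stands on the middle carbon of the three-carbon chain C3, C5, C7, while S1 stands on one end of that chain and C7 is the free end.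

As drawn, from left to right, this step is a [2,3]-sigmatropic rearrangement of an allylic sulfoxide or selenoxide (the Mislow-Evans type).

One bond forms, one breaks and three change order. O6 and C7 share no bond in the reactant, and C7-O6 forms. At the other end of the chain, C3-S1 breaks, which detaches the sulfur from carbon on that side. C5-C3 rises to a double bond, C7-C5 drops to a single bond, and S1-O6 drops to a single bond. The methyl group stays on S1 and the fluorine stays on C5 throughout.

The product `[CH2:3]=[C:5](F)[CH2:7][O:6][S:1]C` has a new sulfur-oxygen-carbon chain, S1 to O6 to C7, and a new terminal methylene at C3, double-bonded to the fluorine-bearing C5. At the saddle point the reacting atoms S1, C3, C5, C7 and O6 form a ring of five atoms.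

Counted from the reactant at its lowest located minimum: electronic energies, gas phase, geometries from B3LYP-D3(BJ)/def2-SVP throughout. The barrier of this step: 27.8 kcal/mol at M06-2X/def2-TZVP; 28.5 kcal/mol at ωB97M-V/def2-TZVP; the move, +0.7 kcal/mol. For that change the class's median is +0.4 kcal/mol over 99 steps computed alike; eight of ten lie between -0.2 kcal/mol and +1.0 kcal/mol; this step lies inside that span. Between M06-2X/def2-TZVP and ωB97M-V/def2-TZVP the class's median move is small, +0.4 kcal/mol: on a next step of this class computed alike it is the allowance that counts: 0.6 kcal/mol around the barrier at M06-2X/def2-TZVP with the median added, as in eight of ten or more of these steps. On this step itself 27.8 kcal/mol with the median added gives 28.2 kcal/mol, 0.3 kcal/mol from the 28.5 kcal/mol at ωB97M-V/def2-TZVP: within that allowance; taken as it is, the barrier at M06-2X/def2-TZVP misses that at ωB97M-V/def2-TZVP by 0.7 kcal/mol; this step is itself among the 99 steps counted.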